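Notes for later, drawing first: `COC(=O)[C:1]1=[CH:5][C@H:6]2C[C@@H](c3cccs3)[C@@H:4]1[O:7][C:3]2=O>>COC(=O)[C:1]1=[CH:4][C@H](c2cccs2)C[CH:6]=[CH:5]1.O=[C:3]=[O:7]`. A methyl ester group sits on C1, and C1 is bonded to both C4 and C5, with the ring double bond between C1 and C5. C5 carries one hydrogen and is bonded to C6. C6 bears a hydrogen, a methylene carbon and the carbonyl carbon C3. C4 bears a hydrogen, O7 and the ring carbon that holds the thienyl group, and the other ring neighbour of that carbon is the methylene on C6. The all-carbon ring counts six atoms. O7 is bonded to C3, the carbonyl carbon of a lactone, and these two atoms make a link across the ring from C4 to C6.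

Now the changes. C6-C3 breaks and C4-O7 breaks, and C3 departs with its two oxygens as carbon dioxide, in which O7-C3 rises to a double bond. In the ring that remains, C4 and C6 are each a double-bond carbon with one hydrogen: C1-C4 rises to a double bond, C6-C5 rises to a double bond, and C5-C1 drops to a single bond, which gives a ring diene.

A card (a summary in numbers, counted over reactions of one class) of this reaction's class rests on 57 reactions that we have computed ourselves; each is, as drawn, a retro-Diels-Alder loss of carbon dioxide from the bicyclic adduct of a 2-pyrone and an alkene; all of them start from the adduct of 2-pyrone, methyl 2-pyrone-3-carboxylate or methyl 2-pyrone-5-carboxylate, and a monosubstituted alkene. A barrier counts from the minimum at the reactant end of the path; all energies are electronic, at ωB97M-V/def2-TZVP//B3LYP-D3(BJ)/def2-SVP in the gas phase. The card's median barrier is 38.5 kcal/mol, and eight of ten of its barriers lie between 35.9 kcal/mol and 39.8 kcal/mol. On its own members, one left out at a time, the card's estimate errs by 1.1 kcal/mol on the mean and stays within two kcal/mol for 81% of them. For this reaction the estimate, the median of the other members, is 38.4 kcal/mol. Computed, this reaction's barrier comes to 39.4 kcal/mol. Among the card's barriers this one lies inside the span that holds eight of ten. Estimate and calculation lie 1.0 kcal/mol apart, the estimate too low; on the mean the card errs by 1.1 kcal/mol, so this miss is about as large. At the saddle point, eight of ten of the card's reactions show C6-C3 at 1.79 Å to 1.84 Å; estimate 1.83 Å, calculation 1.83 Å; eight of ten of the card's reactions show C4-O7 at 2.12 Å to 2.19 Å; estimate 2.14 Å, calculation 2.16 Å.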